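The question is how high the barrier stands for each of the two orientations in which `CC(C)=[S+][O-]` can add across the triple bond of `CC#Cc1ccccc1F`.

Start with the labelled structures. In `C[C:1](C)=[S+:2][O-:4]` the carbon C1 carries two methyl groups and is double-bonded to S2. S2 bears the formal positive charge and is joined to O4, which bears the formal negative charge. In `C[C:8]#[C:6]c1ccccc1F` the triple bond links C8, which carries a methyl group, to C6, which carries the fluorinated benzene ring. The fluorine stands on the ring carbon next to the point of attachment. The chain of C1, S2 and O4 has two ends, C1 and O4, and the triple bond has two carbons, so there are two ways to join them.

Path 2 pairs C1 with C6 and O4 with C8: C1-C6 and O4-C8 form, and the product is `C[C:8]1=[C:6](c2ccccc2F)[C:1](C)(C)[S:2][O:4]1`. There the oxygen ends up on the methyl-bearing carbon, and the aryl-bearing carbon stands next to the carbon with the two methyl groups. Path 1 pairs C1 with C8 and O4 with C6: C1-C8 and O4-C6 form, and the product is `C[C:8]1=[C:6](c2ccccc2F)[O:4][S:2][C:1]1(C)C`. There the oxygen ends up on the aryl-bearing carbon. In each case C1-S2 drops to a single bond, the triple bond ends as a double bond, and the new ring holds five atoms.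

Working from the structures, the forecaster reasoned that C1 would be the nucleophilic end of the chain (probably a mistake, as in a sulfine that end is usually the oxygen) and would seek the more electrophilic alkyne carbon. It expected that C8 would be that carbon because C6 would share its density with the ring. The forecaster thought that the pairing of C1 and C6 in path 2 would put the two methyl groups too near the fluorinated ring. It reasoned that path 1 would gain from the ring conjugating with the new double bond. The forecaster expected that path 1 would lie below path 2 by a clear but not large gap.

Energies are given in electronic energy at ωB97M-V/def2-TZVP//B3LYP-D3(BJ)/def2-SVP in the gas phase, unless something else is named, and a barrier is counted from the separated molecules. As to the order of the two paths, the blind forecast that path 1 would have the lower barrier does not hold: the barrier in electronic energy above the separated molecules at ωB97M-V/def2-TZVP//B3LYP-D3(BJ)/def2-SVP in the gas phase on path 2, 22.5 kcal/mol, is lower than that on path 1, 26.1 kcal/mol. The blind forecast of 2.5 kcal/mol for the gap by which path 1 would lie below the other, both barriers taken in electronic energy above the separated molecules at ωB97M-V/def2-TZVP//B3LYP-D3(BJ)/def2-SVP in the gas phase, came out 6.1 kcal/mol too large.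

Now the two saddle points. In each transition state the reacting atoms form a ring of five atoms. The optimised structure for the pairing of C1 with C6 has lengths of 2.36 Å for C1-C6 and 2.00 Å for O4-C8 at the transition state of path 2. The pairing of C1 with C8 shows lengths of 2.16 Å for C1-C8 and 2.29 Å for O4-C6 at the transition state of path 1.

Setting the two saddle points side by side, the barrier in electronic energy above the separated molecules at ωB97M-V/def2-TZVP//B3LYP-D3(BJ)/def2-SVP in the gas phase of path 2 lies 3.6 kcal/mol below that of path 1. Path 2 is favoured over path 1, of the paths computed.

What sets the two saddle points apart? Bond orders are Wiberg bond orders in the IAO basis, at B3LYP-D3(BJ)/def2-SVP. The transition state is early in both paths. As for the progress of the forming bonds, the mean share of their change in bond order that the two forming bonds have made at the transition state of path 1, 31%, and that at the transition state of path 2, 31%, are about the same. The balance within each pair of forming bonds comes next: the synchronicity at the transition state of path 2, 0.92, is larger than that at the transition state of path 1, 0.73. C1-C8 is further along than O4-C6 at the transition state of path 1.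

Turning to the two products, the reaction energy in electronic energy between the separate, relaxed molecules of the two sides at ωB97M-V/def2-TZVP//B3LYP-D3(BJ)/def2-SVP in the gas phase on path 2, -47.8 kcal/mol, is lower than that on path 1, -45.2 kcal/mol. One further comparison of the two saddle points remains: the barrier in electronic energy above the separated molecules at B3LYP-D3(BJ)/def2-SVP in the gas phase on path 1, 16.1 kcal/mol, is higher than that on path 2, 12.0 kcal/mol.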